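`COC(=O)c1ccc([C:7]2=[CH:9][O:6][C:2]2(C)C)cc1>>COC(=O)c1ccc([C:7]([CH:9]=[O:6])=[C:2](C)C)cc1`

`C[C:2]1(C)[O:6][CH:9]=[C:7]1Cl>>C[C:2](C)=[C:7](Cl)[CH:9]=[O:6]`

The two reactions drawn here belong to one class: read from left to right, each is a four-electron ring opening of a 2H-oxete.

The single change between the two structures is the group on C7: the 4-(methoxycarbonyl)phenyl member carries a benzene ring there, with a methyl ester para to C7, and the chloro member carries a chlorine atom. The rest of the two reactants is the same. Each is a four-membered ring of three carbon atoms and one oxygen atom, and that ring holds one carbon-carbon double bond. In both members the ring runs from C7 to C9, on to O6 and C2, and back to C7. The double bond joins C7 and C9, C9 bears one hydrogen, and C2 is a saturated carbon with two methyl groups.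

In both reactions one bond breaks: O6-C2. The ring opens there. As drawn, C7-C2 rises to a double bond, O6-C9 rises to a double bond, and C9-C7 drops to a single bond. The atom that bears the changed group, C7, is not an end of O6-C2; it is bonded directly to C2, and the group stays on it throughout.

The products are open-chain aldehydes. C9 and O6 make up the aldehyde group on C7, and C2 keeps its two methyl groups. The product of the 4-(methoxycarbonyl)phenyl member has the substituted benzene ring on C7, and that of the chloro member has the chlorine atom there.

Both members' barriers are counted from the reactant at its lowest located minimum; both levels use one set of geometries, optimised at B3LYP-D3(BJ)/def2-SVP; the kind of energy and the medium stay the same throughout: electronic energy, in the gas phase; gaps of 1.0 kcal/mol or less are left uncalled.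

At M06-2X/def2-TZVP the calculation gives 30.2 kcal/mol for the 4-(methoxycarbonyl)phenyl member and 31.3 kcal/mol for the chloro member; the 4-(methoxycarbonyl)phenyl member's is the lower by 1.1 kcal/mol.

The barriers at ωB97M-V/def2-TZVP are 27.8 kcal/mol for the 4-(methoxycarbonyl)phenyl member and 28.5 kcal/mol for the chloro member: 0.7 kcal/mol apart, and so too close to call.

Going from M06-2X/def2-TZVP to ωB97M-V/def2-TZVP, the barrier of the 4-(methoxycarbonyl)phenyl member moves by -2.4 kcal/mol, that of the chloro member by -2.8 kcal/mol; with its sign, as the chloro member's barrier less the 4-(methoxycarbonyl)phenyl member's, the gap reads +1.1 kcal/mol and then +0.7 kcal/mol: a move of 0.4 kcal/mol.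

Among 368 counted pairs that 264 reactions of the class form, a gap moves by 0.2 kcal/mol in the median where a barrier moves by 2.6 kcal/mol (sizes alone), and by 0.4 kcal/mol or less in eight pairs of ten; of the 296 pairs whose gap is called at M06-2X/def2-TZVP, the order at ωB97M-V/def2-TZVP is the same in 288, the reverse in none and too close to call in 8; this pair is one of those counted.

As for a further pair of this class, the gap at ωB97M-V/def2-TZVP is estimated as the gap at M06-2X/def2-TZVP, plus or minus 0.4 kcal/mol in eight cases of ten; a single barrier is another matter: its median move, 2.6 kcal/mol, is at least twice the gap's, 0.2 kcal/mol; these numbers are on the change of level alone, not on how true either level is.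

This pair's own move of the gap, 0.4 kcal/mol, lies within the 0.4 kcal/mol that covers eight cases of ten; the pair's order, called at M06-2X/def2-TZVP, comes too close to call at ωB97M-V/def2-TZVP.

How often such an estimate holds was counted on some computed cases of the class; for further cases it may hold less often.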